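The question is which bonds change in the step `CCC(=O)[C:1]1=[CH:8][C:3](=O)[C:2](=[O:5])[O:6]1>>CCC(=O)[C:1]([CH:8]=[C:3]=O)=[O:6].[C-:2]#[O+:5]`, and how high its barrier is.

C1 carries the propanoyl group and is a ring atom, joined by a double bond to C8, which bears the only ring hydrogen. C8 is bonded to C3, a ketone carbon whose own oxygen bears no label and stays doubly bonded on both sides of the arrow. C3 is bonded to C2, which holds the carbonyl oxygen O5 and the ring oxygen O6. O6 is bonded to C1 and closes a five-membered ring. Read as a whole, the reactant is a lactone with two adjacent carbonyl carbons, C2 and C3, and O6 is at once the ester oxygen of C2 and the oxygen on the alkene carbon C1.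

Two species stand on the right of the arrow. One is carbon monoxide, `[C-:2]#[O+:5]`, whose carbon and oxygen are C2 and O5. The other is `CCC(=O)[C:1](=[O:6])[CH:8]=[C:3]=O`, an open chain that ends in a ketene. C2 leaves with O5 alone, so it gives up both of its other neighbours: O6-C2 breaks and C2-C3 breaks, in the same step. O6 then has C1 as its one neighbour, so O6-C1 rises to a double bond, and C1 becomes a ketone carbon beside the propanoyl carbonyl. A carbon has four bonds to give, so C8-C1 drops to a single bond. C3 has lost C2, and C3-C8 rises to a double bond, which makes C3, its oxygen and C8 the ketene end of the chain. C8 keeps its hydrogen throughout. The count of bonding pairs balances: three are given up, namely the two single bonds at C2 and the second bond between C1 and C8, and three are gained, namely the second bonds of O6-C1 and C3-C8 and the third bond between C2 and O5.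

Energies are electronic, at B3LYP-D3(BJ)/def2-SVP; the barrier is counted from the minimum at the reactant end of the path; each number in a solvent rests on single points at the gas-phase geometries and is set against the gas phase; 0.5 kcal/mol or less counts as about the same. The calculation finds a barrier of 24.4 kcal/mol in the gas phase for this ring opening. For acetonitrile, the conductor-like model raises the barrier by 3.1 kcal/mol; SMD raises it by 4.2 kcal/mol. For toluene, the conductor-like model raises the barrier by 1.7 kcal/mol; SMD raises it by 2.5 kcal/mol. Of the two solvents in the conductor-like model, acetonitrile gives the higher barrier, by 1.4 kcal/mol. The charges are IAO charges. The labelled atoms are the ring atoms C1, C8, C3 and C2, the ring oxygen O6 and the carbonyl oxygen O5 on C2; at them O6-C2 and C2-C3 break, O6-C1 and C3-C8 rise to double bonds, C8-C1 drops to a single bond, and C2-O5 is double as drawn in the reactant and triple as drawn in carbon monoxide. Signs aside, the labelled atoms bear 0.12 e more charge at the transition state than at the reactant end of the path. Take 100 steps computed alike whose labelled atoms bear over 0.10 e more charge, signs aside, at the transition state: acetonitrile in the conductor-like model lowers the barrier in 64 of them, leaves it about the same in 21 and raises it in 15; this step is among the 15 with the higher barrier; in SMD acetonitrile raises this step's barrier.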